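The bonds to be made and broken are read off the reaction as drawn: `O=[C:7]=[CH2:6].FC[C:9]#[CH:1]>>O=[C:7]1[CH2:6][C:9](CF)=[CH:1]1`. As drawn, from left to right, this step is a [2+2] cycloaddition of a ketene with an alkyne to a cyclobutenone. The ketene `[CH2:6]=[C:7]=O` brings C6, a methylene end, double-bonded to C7, and C7 also bears the oxygen. The alkyne `[CH:1]#[C:9]CF` brings C1, its terminal carbon with one hydrogen, triple-bonded to C9, and C9 bears the fluoromethyl group. The product side holds one molecule, the cyclobutenone `O=[C:7]1[CH:1]=[C:9](CF)[CH2:6]1`, whose ring has four carbon atoms. Two bonds are new there. C6-C9 forms between the methylene end of the ketene and the substituted alkyne carbon. C7-C1 forms between the carbonyl carbon and the terminal alkyne carbon. C6-C7 drops to a single bond. C1-C9 drops from a triple to a double bond, the one carbon-carbon double bond of the ring. A reaction energy here is the product side's energy less the reactant side's, taken between the separate, relaxed molecules of the two sides; the geometries, the harmonic frequencies and the energies all come from one level, B3LYP-D3(BJ)/def2-SVP in the gas phase; throughout this class two molecules become one. For this step the calculation gives a reaction energy of -44.4 kcal/mol in electronic energy and of -39.2 kcal/mol with zero-point energy: its correction is +5.2 kcal/mol. Every vibration keeps some energy even at absolute zero, its zero-point energy; one molecule made from two has more vibrations than the two had together. Taking every class together, over 22,029 computed steps in which two molecules become one, none larger than 28 non-hydrogen atoms, the median of the corrections is +4.5 kcal/mol and four in five fall between +3.4 kcal/mol and +5.6 kcal/mol; for a similar step of a class not counted here: add 4.5 kcal/mol to its electronic reaction energy; margin 1.1 kcal/mol. That margin comes from the classes counted, most of them cycloadditions, and holds less often outside them. The 76 steps counted for this class have their median correction at +4.0 kcal/mol, and four in five of the corrections lie between +3.5 kcal/mol and +5.2 kcal/mol; this step's own correction lies at the upper end of that range. With the class known, add 4.0 kcal/mol to a further step's electronic reaction energy to get the one with zero-point energy, with a margin of 1.2 kcal/mol (how far that range reaches from its median); a margin here is on the correction alone, not on the reaction energy's own accuracy. On this step, by the count of molecules alone, -44.4 kcal/mol plus 4.5 kcal/mol gives -39.9 kcal/mol, 0.7 kcal/mol from the computed -39.2 kcal/mol: inside the count's margin of 1.1 kcal/mol. By the class's median, -44.4 kcal/mol plus 4.0 kcal/mol, the estimate for this step is -40.4 kcal/mol: a gap of 1.2 kcal/mol to the computed -39.2 kcal/mol, inside the class's margin of 1.2 kcal/mol; on this step the rule by the count of molecules is the closer of the two.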